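In `C[C:7]([O:2][CH2:4][C:9](c1cccc([N+](=O)[O-])c1)=[CH2:5])=[S:6]>>C[C:7](=[O:2])[S:6][CH2:5][C:9](c1cccc([N+](=O)[O-])c1)=[CH2:4]`, the thiocarbonyl carbon C7 carries a methyl group, a double bond to S6 and a single bond to O2. O2 links C7 to the methylene carbon C4, and C4 is joined to C9. C9 bears a phenyl ring with a nitro group meta to the point of attachment, and it has a double bond to the terminal methylene carbon C5. The step drawn here, read from left to right, is a concerted [3,3] rearrangement of an O-allylic thiono compound to the S-allylic thiolo compound. The chain S6, C7, O2, C4, C9, C5 runs through six atoms. The double bonds S6-C7 and C9-C5 stand at its two ends, and the single bond O2-C4 stands at its middle. S6-C5 forms between the two end atoms of the chain, and O2-C4 breaks. C7-O2 rises to a double bond and S6-C7 drops to a single bond. C4-C9 rises to a double bond and C9-C5 drops to a single bond. At the saddle point the six reacting atoms form a ring in the chair shape. What is new in the product is a carbonyl oxygen O2 on C7 and a sulfur S6 that bridges C7 and the methylene carbon C5, with C4 as the terminal methylene on C9. On geometries from B3LYP-D3(BJ)/def2-SVP throughout: electronic energies in the gas phase, with barriers from the reactant at its lowest located minimum. Between B3LYP/def2-SVP and B3LYP-D3(BJ)/def2-SVP this step's barrier moves by -2.8 kcal/mol: from 31.5 kcal/mol to 28.7 kcal/mol. For that change the class's median is -2.2 kcal/mol over 201 steps computed alike; eight of ten lie between -3.5 kcal/mol and -1.0 kcal/mol; this step lies inside that span. What carries over to a next step computed alike is the barrier at B3LYP/def2-SVP plus the class's median, with an allowance of 1.3 kcal/mol, as an estimate of the barrier at B3LYP-D3(BJ)/def2-SVP: the sum lay that near in eight of ten or more of the steps counted. With nothing added this step's barrier at B3LYP/def2-SVP lies 2.8 kcal/mol from the one at B3LYP-D3(BJ)/def2-SVP; the class's median brings it to 29.3 kcal/mol, which is 0.6 kcal/mol off: within the allowance. This step is itself among the 201 steps counted.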